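The bonds to be made and broken come from this reaction: `FC(F)(F)/[C:3](=[CH:2]/[C:4](c1ccccc1)=[CH2:7])[CH3:5]>>FC(F)(F)[C:3](/[CH:2]=[C:4](/c1ccccc1)[CH3:7])=[CH2:5]`. One bond must form, H5-C7, and one must break, H5-C5. What else do you see in the drawing? On the left stands an open chain of five carbons, running C5, C3, C2, C4, C7. Its two double bonds are C3-C2 and C4-C7, and the single bond C2-C4 joins them. C5 is a methyl carbon on C3, and C3 also bears the trifluoromethyl group. C4 bears the phenyl ring, and C7 is a methylene end.

Where does H5 start, and where does it end? It starts on the methyl carbon C5 and ends on the methylene end C7, which then is a methyl carbon. Now count the valences along the chain. C5 gives up H5, and C5-C3 rises to a double bond. C7 takes up H5, and C4-C7 drops to a single bond. And the middle of the chain? C3-C2 drops to a single bond, and C2-C4 rises to a double bond.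

So what do you have on the right? Again a diene, with the trifluoromethyl group still on C3 and the phenyl ring still on C4. The methyl and methylene ends have traded places. Only one molecule takes part, and neither structure as drawn carries a formal charge.

How high is the pass for this hydrogen transfer?

No structure was relaxed in a solvent: each number there rests on single points at the gas-phase geometries and is set against the gas phase; energies are electronic, at B3LYP-D3(BJ)/def2-SVP, the barrier counted from the minimum at the reactant end of the path; 0.5 kcal/mol or less counts as about the same. The calculation gives the transfer of H5 from C5 to C7 a barrier of 33.3 kcal/mol in the gas phase. The conductor-like model lowers the barrier by 0.3 kcal/mol in acetonitrile and lowers it by 0.1 kcal/mol in toluene: both count as about the same as in the gas phase. SMD lowers the barrier by 0.5 kcal/mol in acetonitrile and lowers it by 0.2 kcal/mol in toluene: both count as about the same as in the gas phase. For each solvent the two continuum models, the conductor-like one and SMD, give barriers within 0.5 kcal/mol of each other. Charges are IAO charges. The named atoms are, as drawn, the five chain carbons C5, C3, C2, C4 and C7 and the transferred hydrogen H5: at them H5-C5 breaks, H5-C7 forms, C3-C2 and C4-C7 drop to single bonds, and C5-C3 and C2-C4 rise to double bonds. At the transition state the named atoms bear about as much charge, signs aside, as at the reactant end of the path. In every 100 steps computed alike whose named atoms bear about as much charge, signs aside, at the transition state, acetonitrile in the conductor-like model lowers the barrier in 48, raises it in 17 and leaves it about the same in 35: this step belongs to the 35 with about the same barrier; in SMD acetonitrile leaves this step's barrier about the same.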